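`CC(=O)c1ccc([C@H:2]2[CH:3]=[CH:7][CH2:6][O:4][S@:1]2=O)cc1`

C2 carries one hydrogen and a phenyl ring, and that phenyl ring bears an acetyl group para to C2. C2 is also bonded to the sulfur S1 and to the alkene carbon C3. S1 bears an oxygen doubly bonded outside the ring and a single bond to the ring oxygen O4. O4 is bonded to the methylene carbon C6, C6 to C7, and C7 is doubly bonded to C3. That makes a ring of six atoms: S1, C2, C3, C7, C6 and O4. Both C2 and S1 are stereocentres as drawn.

The step as drawn is `CC(=O)c1ccc([C@H:2]2[CH:3]=[CH:7][CH2:6][O:4][S@:1]2=O)cc1>>CC(=O)c1ccc(/[CH:2]=[CH:3]/[CH:7]=[CH2:6])cc1.O=[S:1]=[O:4]`.

Which bonds break? C2-S1 breaks and C6-O4 breaks. These two single bonds tie the sulfur unit to the carbon chain, so the ring comes apart into two molecules. No atom pair gains a bond it lacked in the ring.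

What becomes of the sulfur unit? S1 stays bonded to O4, and O4-S1 rises to a double bond. With the oxygen that S1 already bears, this gives sulfur dioxide, `O=[S:1]=[O:4]`, with S1 in the middle and two doubly bonded oxygens.

What becomes of the four carbons? They make up the unbranched chain C2, C3, C7, C6. C2-C3 rises to a double bond, C7-C6 rises to a double bond, and C3-C7 drops to a single bond. The chain leaves as the diene `[CH2:6]=[CH:7]/[CH:3]=[CH:2]/c1ccc(C(C)=O)cc1`, with the methylene end at C6 and the acetylphenyl group still on C2. The C2-C3 double bond is drawn trans, and the acetyl group and the phenyl ring take part in none of the bond changes. Neither stereocentre of the reactant remains in the products.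

What shape does the step take at the saddle point? There the reacting atoms form a ring of six atoms, and the transition state is endo.

No structure was relaxed in a solvent: each number there rests on single points at the gas-phase geometries and is set against the gas phase; energies are electronic, at B3LYP-D3(BJ)/def2-SVP, the barrier counted from the minimum at the reactant end of the path; 0.5 kcal/mol or less counts as about the same. The calculation gives this step a barrier of 18.1 kcal/mol in the gas phase. In acetonitrile the conductor-like model lowers the barrier by 0.9 kcal/mol and SMD lowers it by 1.0 kcal/mol. In toluene the conductor-like model lowers the barrier by 0.5 kcal/mol and SMD lowers it by 0.4 kcal/mol: both count as about the same as in the gas phase. In the conductor-like model the barrier comes out about the same in acetonitrile and in toluene: 0.4 kcal/mol apart.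

Charges are IAO charges. The labelled atoms are S1, C2, C3, C7, C6 and O4, the ring atoms of the reactant as drawn: C2-S1 and C6-O4 break, C2-C3, C7-C6 and O4-S1 rise to double bonds, and C3-C7 drops to a single bond. Signs aside, the labelled atoms bear about as much charge at the transition state as at the reactant end of the path. In every 100 steps computed alike whose labelled atoms bear about as much charge, signs aside, at the transition state, acetonitrile in the conductor-like model lowers the barrier in 46, raises it in 18 and leaves it about the same in 36: this step belongs to the 46 with the lower barrier; in SMD acetonitrile lowers this step's barrier.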